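A: Look at what sits on the reacting atoms in `[n:9]1[c:10]([n:8][n:3][c:5](-c2ccc(C(=O)NCCCC[C@H](NC(=O)[C@H](N)CN)C(O)=O)cc2)[n:7]1)C.[CH:1]1CC[CH:6]=1>>[N:7]1[C@@:5]2(c3ccc(cc3)C(NCCCC[C@H](NC(=O)[C@H](N)CN)C(O)=O)=O)[N:3]=[N:8][C@:10]([N:9]=1)(C)[C@@H:6]1[C@H:1]2CC1`. C10 carries a methyl group. C5 carries a benzene ring with an amide in the para position, and that amide and its long chain are joined to C5 only through the benzene ring. C1 and C6 are the two alkene carbons of the cyclobutene, each with one hydrogen and one methylene neighbour.

B: And the ring of the substrate?

A: It holds six atoms, four of them nitrogen, and the cyclobutene is a ring of four carbons.

B: What has to change between the two sides of the arrow?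

A: Read left to right, the step is a cycloaddition of an alkene to a tetrazine, as far as the bicycle that still holds nitrogen. Two bonds form, C5-C1 and C10-C6. C1-C6 turns into a single bond. N8-N3 and N7-N9 each rise to a double bond.

B: C5 and C10 carry different groups. Are the two new bonds equally long at the transition state?

A: The saddle point has a C5-C1 distance of 2.21 Å and C10-C6 at 2.11 Å in the transition state. Set beside that stand C5-C1 at 1.55 Å in the path's last minimum and C10-C6 at 1.54 Å at the product end of the path. Here, the charges and the Wiberg bond orders come from GFN2-xTB. The two new bonds show a bond order of 0.26 for C5-C1 in the transition state and a bond order of 0.31 for C10-C6.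

B: And the bonds that lose or gain order, in the alkene and in the ring of the substrate?

A: The alkene bond shows a bond order of 1.53 for C1-C6. The bonds at C5 show a bond order of 1.23 for N3-C5 and a bond order of 1.24 for C5-N7, and those at C10 show a bond order of 1.22 for C10-N8 and a bond order of 1.23 for C10-N9. The nitrogen pairs show a bond order of 1.54 for N8-N3 and a bond order of 1.53 for N7-N9.

B: Which partner gives electrons?

A: The cyclobutene has given up electron density at the saddle point, and the substrate has taken up electron density at the saddle point.

B: How high is the barrier, and where does the step finish?

A: The energies and structures were produced by OrbMol v2, which is a neural network potential. The potential was trained to match ωB97M-V/def2-TZVPD. A small network taught on similar steps at the potential's target DFT level corrected geometries and energies alike. In what comes now, the measure is gas-phase electronic energy, from the two partners' complex. The calculation gives a barrier that comes to 14.7 kcal/mol. The step comes with a -24.3 kcal/mol reaction energy between the minima at either end. The start is one located arrangement of the partners, in one conformer, which need not be the lowest.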